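Question: which bonds does the step `[CH:6]#[N+:4][S-:3].CO[C@H](C)[CH:2]=[O:8]>>CO[C@H](C)[C@H:2]1[S:3][N:4]=[CH:6][O:8]1` make and change, and what stands at its reacting atoms?

In `[CH:6]#[N+:4][S-:3]`, C6 carries one hydrogen and a triple bond to N4, which bears the positive formal charge, while the terminal S3 bears the negative one. In `CO[C@H](C)[CH:2]=[O:8]`, an aldehyde, C2 carries one hydrogen and a double bond to O8, and the carbon next to C2 bears a methoxy group, a methyl group and a hydrogen.

As drawn, from left to right, this step is a 1,3-dipolar cycloaddition of a nitrile sulfide to a carbonyl group.

The product side is one molecule, `CO[C@H](C)[C@H:2]1[S:3][N:4]=[CH:6][O:8]1`, with a five-membered ring of C2, S3, N4, C6 and O8. Two bonds are new: C6-O8 and S3-C2. O8-C2 drops to a single bond. C6-N4 is drawn double in the ring. The formal charges on N4 and S3 are gone. C2 is now a stereocentre, drawn with one configuration.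

Both levels are run on one set of geometries, from B3LYP-D3(BJ)/def2-SVP; the comparison is of electronic energies in the gas phase; a reaction energy is the difference between the separate, relaxed molecules of the two sides. The reaction energy of this step is -31.2 kcal/mol at B3LYP/def2-SVP, -37.5 kcal/mol at B3LYP-D3(BJ)/def2-SVP: a shift of -6.3 kcal/mol. Within the class, over 63 counted steps, the shift has its median at -7.3 kcal/mol; -9.4 kcal/mol to -5.6 kcal/mol holds eight of ten; among those counted, this step lies inside that span. On a further step of the class, the class's rule gives its reaction energy at B3LYP-D3(BJ)/def2-SVP as the one at B3LYP/def2-SVP less 7.3 kcal/mol, give or take 2.1 kcal/mol, that span's farthest reach from its median; the margin is on the shift between the two levels alone, not on how accurate either level is. Applied to this step, the rule turns -31.2 kcal/mol into -38.5 kcal/mol (less 7.3 kcal/mol); at B3LYP-D3(BJ)/def2-SVP the calculation gives -37.5 kcal/mol, a gap of 1.0 kcal/mol, inside the margin.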